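Which bonds change in the step `C[CH2:3]/[CH:9]=[N:7]\[C:4](N)=[CH2:2]>>C[CH2:3][CH2:2][C:4](N)=[N+:7]=[CH-:9]`, and what barrier does the calculation give it? This step is classed by the bonds that change in it: a carbon-carbon bond forms, a carbon-carbon bond breaks, a carbon-nitrogen single bond becomes a double bond and a carbon-carbon double bond becomes a single bond; the other members are steps that start from one molecule, taken from a public data set and computed anew, that share this pattern. The sorting looks at the changing bonds and at which of them share an atom, at nothing beyond in the molecule; the members hold up to 9 non-hydrogen atoms.

C4 bears an amino group and is double-bonded to C2, a terminal methylene carbon with two hydrogens. C9 bears one hydrogen and an ethyl group, attached through its methylene carbon C3, with a methyl group as the other neighbour of C3. N7 links C4 and C9: it is single-bonded to C4, double-bonded to C9, and carries no hydrogen. The reactant thus holds an open chain of four atoms, C2, C4, N7 and C9, with a double bond at each end. The ethyl group changes its carbon partner: C3-C9 breaks and C3-C2 forms. C4-C2 drops to a single bond, and C4-N7 rises to a double bond. What is new in the product is a propyl group on C4, made up of C2, C3 and the methyl carbon. N7, double-bonded to both C4 and C9, bears a formal positive charge. C9 has one hydrogen as its sole substituent and bears a formal negative charge.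

Geometries from B3LYP-D3(BJ)/def2-SVP; on them electronic energies in the gas phase, barriers from the minimum at the reactant end of the path. This step's barrier reads 91.6 kcal/mol at M06-2X/def2-TZVP and 91.4 kcal/mol at ωB97M-V/def2-TZVP, a move by -0.2 kcal/mol. The class's own record, 38 steps computed alike: a median move of +0.4 kcal/mol, eight of ten from -1.2 kcal/mol to +1.5 kcal/mol: this step lies inside that span. In the median the class hardly moves, by +0.4 kcal/mol: what matters is the allowance; take the barrier at M06-2X/def2-TZVP of a next step computed alike and add the median of its class; the barrier at ωB97M-V/def2-TZVP should lie within 1.6 kcal/mol of that: of the steps counted, eight of ten or more bear that out. With nothing added this step's barriers at M06-2X/def2-TZVP and at ωB97M-V/def2-TZVP lie 0.2 kcal/mol apart; the class's median added gives a sum of 92.0 kcal/mol, 0.6 kcal/mol away: within the allowance; for this one step adding the median widens the miss. This step is one of the 38 steps counted.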